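As drawn, `CCC(=O)[N-:9][N+:3](C)=[CH2:5].Cl[C:7]#[CH:4]>>CCC(=O)[N:9]1[N:3](C)[CH2:5][CH:4]=[C:7]1Cl` places a propanoyl group on N9 and a methyl group on N3, while C5 is a methylene end; in the alkyne, C7 bears the chlorine and C4 a hydrogen.

The step drawn here, read from left to right, is a 1,3-dipolar cycloaddition of an azomethine imine to an alkyne.

The left side holds two molecules. The first, `[CH2:5]=[N+:3](C)[N-:9]C(=O)CC`, is an open chain of three heavy atoms, C5, N3 and N9, in which C5 and N3 share a double bond; N3 carries a formal positive charge and N9 a formal negative charge. The second, `[CH:4]#[C:7]Cl`, is chloroethyne, with a triple bond between its two carbons, C7 and C4. The right side holds one molecule, `CCC(=O)[N:9]1[C:7](Cl)=[CH:4][CH2:5][N:3]1C`, a five-membered ring of N9, N3, C5, C4 and C7. Two bonds are new there: C5-C4 forms between the methylene end and the hydrogen-bearing alkyne carbon, and N9-C7 forms between the negatively charged nitrogen and the chlorine-bearing carbon. No pair of bonded atoms is parted: C5-N3 drops to a single bond, and C4-C7 is a double bond in the product. N9 is bonded to the carbonyl carbon, N3 and C7, and both ring nitrogens are neutral.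

Reaction energies are differences between the separate, relaxed molecules of the two sides; the geometries come from B3LYP-D3(BJ)/def2-SVP and stay the same at both levels; electronic energies in the gas phase are used throughout.

This step's reaction energy reads -66.1 kcal/mol at B3LYP-D3(BJ)/def2-SVP and -65.7 kcal/mol at ωB97M-V/def2-TZVP: the reaction energy shifts by +0.4 kcal/mol.

Over 137 counted steps of this class, the shift has a median of +1.7 kcal/mol, eight of ten from +0.7 kcal/mol to +2.8 kcal/mol; this step, one of those counted, lies under that span.

For a further step in this class, the estimate of the reaction energy at ωB97M-V/def2-TZVP is the value at B3LYP-D3(BJ)/def2-SVP plus 1.7 kcal/mol, give or take 1.1 kcal/mol, as far as that span reaches from the median; that margin is on the change of level alone.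

For this step the rule yields -66.1 kcal/mol plus 1.7 kcal/mol, that is -64.4 kcal/mol; the value computed at ωB97M-V/def2-TZVP is -65.7 kcal/mol; the difference, 1.3 kcal/mol, is outside the margin.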